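What could the forecaster see? I start there. It saw the structures, the bonds that change, the level and the medium. It saw no number from the calculation. I look at the same drawing: `CO[c:3]1[cH:1][cH:5]o[cH:9]1.FC[CH:2]=[O:4]>>CO[C:3]1=[CH:1][C@@H:5]2O[C@H:9]1[O:4][C@H:2]2CF`

The step drawn here, read from left to right, is a hetero-Diels-Alder reaction of a diene with a heterodienophile.

Partner A is `CO[c:3]1[cH:1][cH:5]o[cH:9]1`, which bears C1, C3, C5 and C9, and partner B is `[O:4]=[CH:2]CF`, which bears C2 and O4.

I read partner A atom by atom. It is a ring of five atoms. The ring oxygen joins C5 and C9. C1 sits between C5 and C3. C3 bears the methoxy group and is bonded to C9. Partner B is short. C2 is the carbonyl carbon, doubly bonded to O4, and it bears the fluoromethyl group.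

Now the changes. Two bonds form: C5-C2 and C9-O4. C1-C3 gains double-bond character. C5-C1 drops to a single bond. So does C3-C9. C2-O4 drops to a single bond as well. That is all I can take from the drawing.

Next, the forecaster's line of thought. I take the barrier first. The forecaster reasoned that partner A would have to give up the stabilisation of its ring. It thought that a carbonyl group would be a weak partner in this step. It expected a free-energy penalty from two molecules joining into one transition state. It guessed a value for the barrier from these points.

Then the two new bonds. The forecaster argued that the methoxy group on C3 would feed electron density into the ring. It reasoned that the fluoromethyl group would make C2 more electrophilic. It expected the strongest donor-acceptor interaction between a ring carbon and C2. C5-C2 should stand considerably more advanced than C9-O4. The forecaster judged the carbonyl oxygen a poor electrophilic end, so C9-O4 should stay long. It guessed a length for each of the two bonds.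

One question remains, the position of the transition state. The forecaster concluded that the advanced carbon bond would offset the oxygen bond, and that the transition state would be central.

I open the calculation now, with the geometry. The reacting atoms form a ring of six atoms in the exo transition state. This saddle point carries a single imaginary frequency of 482i cm-1. The path has a single stage.

I take the carbon-carbon bond. The path ends with C5-C2 at 1.56 Å at the product end of the path. The saddle point shows C5-C2 at 1.84 Å at the transition state. The forecast of 2.02 Å for C5-C2 was 0.18 Å too long.

On to the bond to oxygen. The path ends with C9-O4 at 1.45 Å at the product end of the path. The optimised saddle point has C9-O4 at 2.06 Å at the transition state. The forecast of 2.45 Å for C9-O4 was 0.39 Å too long.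

Lengths are settled. I need bond orders next. Here by bond order is meant the Wiberg bond order in the IAO basis, by charge the IAO charge, at B3LYP-D3(BJ)/def2-SVP. The two new bonds show a bond order of 0.61 for C5-C2 at the transition state and a bond order of 0.35 for C9-O4. C5-C2 stands at 64% of its change in bond order. C9-O4 stands at 38% of its change in bond order. The two forming bonds have made 51% of their change in bond order on average. The blind forecast that the transition state would be central holds: the transition state is central.

I check the old bonds too. Inside the ring I find a bond order of 1.51 for C1-C3 at the transition state, a bond order of 1.19 for C5-C1 and a bond order of 1.19 for C3-C9. The carbonyl bond stands at a bond order of 1.33 for C2-O4.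

What about charge? Partner A has given up 0.33 e of charge at the transition state. Partner B has taken up 0.33 e of charge at the transition state. On the carbonyl carbon I start from 0.26 e on C2 at the reactant end of the path and arrive at 0.11 e on C2 at the transition state. The carbonyl oxygen starts from -0.37 e on O4 at the reactant end of the path and arrives at -0.51 e on O4 at the transition state.

Now the frontier orbitals. Partner A has the HOMO of partner A at -5.9 eV at B3LYP-D3(BJ)/def2-SVP and the LUMO of partner A at 0.4 eV at B3LYP-D3(BJ)/def2-SVP. Partner B has the HOMO of partner B at -7.5 eV at B3LYP-D3(BJ)/def2-SVP and the LUMO of partner B at -1.3 eV at B3LYP-D3(BJ)/def2-SVP. The gap from the HOMO of partner B to the LUMO of partner A at B3LYP-D3(BJ)/def2-SVP, 7.9 eV, is larger than the gap from the HOMO of partner A to the LUMO of partner B at B3LYP-D3(BJ)/def2-SVP, 4.6 eV.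

I turn to energies, and I fix the terms once. Unless something else is named, an energy here is a free energy (harmonic, 1 M) at ωB97M-V/def2-TZVP on geometries from B3LYP-D3(BJ)/def2-SVP in the gas phase and a barrier is counted from the separated molecules.

Bending each partner into shape has a price. The electronic distortion energy of partner B at B3LYP-D3(BJ)/def2-SVP in the gas phase, 20.7 kcal/mol, is smaller than that of partner A, 28.3 kcal/mol. The two bent partners then meet with an electronic interaction energy of -30.9 kcal/mol between the two distorted partners at the transition state at B3LYP-D3(BJ)/def2-SVP in the gas phase. The 28.3 kcal/mol of electronic energy to distort partner A, the 20.7 kcal/mol of electronic energy to distort partner B and the electronic interaction energy of -30.9 kcal/mol between them add up to the barrier of 18.1 kcal/mol in electronic energy above the separated molecules at B3LYP-D3(BJ)/def2-SVP in the gas phase.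

I still want the balance of the step. Its two ends differ by a reaction energy of 8.9 kcal/mol between the separate, relaxed molecules of the two sides, in free energy (harmonic, 1 M) at ωB97M-V/def2-TZVP//B3LYP-D3(BJ)/def2-SVP in the gas phase.

One number is left, the climb itself. The calculation gives a 34.5 kcal/mol barrier above the separated molecules, in free energy (harmonic, 1 M) at ωB97M-V/def2-TZVP//B3LYP-D3(BJ)/def2-SVP in the gas phase. The blind forecast of 31.0 kcal/mol for the barrier in free energy (harmonic, 1 M) above the separated molecules at ωB97M-V/def2-TZVP//B3LYP-D3(BJ)/def2-SVP in the gas phase was 3.5 kcal/mol too low.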